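Note to self on this one. The forecaster could see the structures, the bonds that change, the level, the medium and what was being asked, and it saw no number from the calculation. So no energy and no length went into its thinking. The step as drawn: `c1c(-c2c3cc(Cl)ccc3n(c2[C@:6]([NH2+:8]CCC)(OCC(F)(F)F)[O-:2])Cc2cc(ccc2)Cl)ccc(F)c1F.[c:3]1(cccc[nH:5]1)=[O:4]>>[OH:2][C@@:6](c1n(Cc2cc(ccc2)Cl)c2ccc(Cl)cc2c1-c1cc(c(F)cc1)F)([NH:8]CCC)OCC(F)(F)F.[c:3]1(cccc[n:5]1)[OH:4]`

Reading the left side first: in the substrate, C6 carries O2 with its negative charge, N8 with its positive charge, the trifluoroethoxy group and a carbon of a fused ring system. N8 also bears a propyl group and H8. In the pyridone, N5 bears H5 and C3 bears O4 as a carbonyl oxygen. On the right side, the former H5 sits on O2 and the former H8 sits on O4, and N5 has no hydrogen left. Two bonds form, O2-H5 and H8-O4, and two break, N8-H8 and N5-H5. As drawn, the step is a proton relay through 2-pyridone which converts a zwitterionic tetrahedral adduct into the neutral form.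

Now the forecaster's thinking, from those structures alone. The forecaster pictured the pyridone bridging N8 and O2 and moving both protons at once. It reasoned that separated charges are poorly stabilised in the gas phase, so neutralising them should release energy. It thought the trifluoroethoxy group and the ammonium centre would temper O2 somewhat, yet it judged O2 by far the strongest base present. The forecaster argued that the ammonium is a strong acid toward O4, and that O4 gains basicity as N5 loses its proton. Both transfers should therefore push the same way, and any ion-pair stage should collapse with no real intermediate. The forecaster expected a concerted, asynchronous, early transition state. It expected the barrier to be paid mainly for tightening the ring and for some lost amide character in the pyridone. H5 should have moved the further of the two protons because the alkoxide pulls hardest, and it should sit near the middle between N5 and O2. H8 should stay mostly on N8, and H8-O4 should be a short contact and no formed bond.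

Then the calculation. Both energies and geometries were produced by OrbMol v2, a neural network potential. Energies are gas-phase electronic energy, measured from the starting minimum; in that minimum the molecules lie together as one complex.

How high is the saddle point? The computation gives a barrier that comes to 4.9 kcal/mol. The blind guess of 3.0 kcal/mol for the barrier turned out 1.9 kcal/mol too low. The computed balance of the whole step is a reaction energy of -3.3 kcal/mol from one end of the path to the other, where the products stay together as one complex. Just one starting conformer and arrangement of the partners was followed.

Geometry next, outer structures first. The reactant has N8-H8 at 1.05 Å at the path's reactant end and N5-H5 measuring 1.05 Å at the start of the path. The product has O2-H5 at 1.00 Å at the path's product end and H8-O4 measuring 1.00 Å at the path's end.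

Now the saddle point itself. The Wiberg bond orders were taken from GFN2-xTB. The two bonds that break show N8-H8 with a bond order of 0.66 at the transition state and N5-H5 with a bond order of 0.37. The two that form show O2-H5 with a bond order of 0.49 and H8-O4 with a bond order of 0.22. Beyond the four bonds to hydrogen, the same structure carries O2-C6 with a bond order of 1.14 and O4-C3 with a bond order of 1.36.

For the lengths, begin with the pair that break: N5-H5 at the saddle point, 1.34 Å, is longer than N8-H8, 1.12 Å. Over on the alkoxide oxygen, the optimised structure shows O2-H5 of length 1.15 Å in the transition structure. The forecast of 1.20 Å for O2-H5 came out 0.05 Å too long. On the carbonyl side of the pyridone, the saddle point has H8-O4 of length 1.45 Å at the transition state. The forecast of 1.45 Å for H8-O4 came out right to the printed digit. The potential was fitted to ωB97M-V in def2-TZVPD. The energy of the saddle point was lowered by three tenths of a kcal/mol, to agree with DFT on similar steps. The electronic energies include no zero-point energy, while a hydrogen moves in this step.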